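`[CH:1]#[N+:5][CH2-:6].N#CC[CH:9]=[CH2:8]>>N#CC[C@@H:9]1[CH2:6][N:5]=[CH:1][CH2:8]1`

`[CH:1]#[N+:5][CH2-:6].COB(OC)[CH:9]=[CH2:8]>>COB(OC)[C@@H:9]1[CH2:6][N:5]=[CH:1][CH2:8]1`

One class holds both reactions shown: taken from left to right as drawn, either one is a 1,3-dipolar cycloaddition of a nitrile ylide to an alkene.

The single change between the two reactions is the group on C9: a cyanomethyl group in the cyanomethyl member, a dimethoxyboryl group in the dimethoxyboryl member. The cyanomethyl group is attached through its methylene carbon, which bears a cyano group; the dimethoxyboryl group is attached through boron, which bears two methoxy groups. The left-hand side of each reaction holds two separate molecules. One is the nitrile ylide, with C1 triply bonded to N5, N5 bonded to C6, a positive formal charge on N5 and a negative formal charge on C6. The other is an alkene, with a terminal methylene carbon C8 double-bonded to C9. The right-hand side of each reaction is one neutral molecule with a five-membered ring. That ring runs from C9 through C6, N5, C1 and C8 and closes back on C9. The new bonds are C1-C8 and C6-C9. C8-C9 drops to a single bond, and the triple bond of the ylide appears as a double bond in the ring. The changed group sits directly on C9 on both sides: on an alkene carbon at the left, and on a ring carbon bonded to C6 and C8 at the right.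

Lower means further towards the negative; at 1.0 kcal/mol or less apart, two reaction energies are too close to call; right-hand side less left-hand side, taken between the separate, relaxed molecules of the two sides: that is either member's reaction energy; the four reaction energies are electronic energies, computed for the gas phase; at neither level is a structure relaxed again: reactants and products stand as optimised at B3LYP-D3(BJ)/def2-SVP.

For the reaction energy at B3LYP/def2-SVP the calculation returns -65.6 kcal/mol for the cyanomethyl member and -63.4 kcal/mol for the dimethoxyboryl member; the difference comes to 2.2 kcal/mol, and the lower value belongs to the cyanomethyl member.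

The reaction energies at B3LYP-D3(BJ)/def2-SVP are -71.3 kcal/mol (the cyanomethyl member) and -69.2 kcal/mol (the dimethoxyboryl member): a difference of 2.1 kcal/mol, and the cyanomethyl member lies lower.

Subtracting the cyanomethyl member's reaction energy from the dimethoxyboryl member's gives the energy of a formal exchange: the dimethoxyboryl member's reaction forwards, the cyanomethyl member's backwards.

The shifts from B3LYP/def2-SVP to B3LYP-D3(BJ)/def2-SVP are -5.7 kcal/mol (the cyanomethyl member) and -5.8 kcal/mol (the dimethoxyboryl member): the difference goes from +2.2 kcal/mol to +2.1 kcal/mol, a change of 0.1 kcal/mol.

For 328 counted pairs from 315 reactions of the class, a pair's difference changes by a median of 0.7 kcal/mol, against 7.4 kcal/mol for a reaction energy alone, both as sizes; in eight pairs out of ten the change is 1.3 kcal/mol or less; ranking is possible at B3LYP/def2-SVP for 192 pairs: at B3LYP-D3(BJ)/def2-SVP the ranking comes out the same in 170, opposite in 2, too close to call in 20; this pair is one of the pairs counted for the class.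

If a pair is a new one of this class, the difference at B3LYP/def2-SVP is kept as the estimate at B3LYP-D3(BJ)/def2-SVP, with 1.3 kcal/mol either way covering eight cases out of ten; the ranking is kept in 170 of 192 ranked pairs; single reaction energies are shifted at least twice as much, 7.4 kcal/mol against 0.7 kcal/mol in the median; the 1.3 kcal/mol reflects how the differences scatter, not how accurate either level is.

Held against that rule, this pair's difference changes by 0.1 kcal/mol, within the rule's 1.3 kcal/mol; and the cyanomethyl member keeps the lower reaction energy from B3LYP/def2-SVP to B3LYP-D3(BJ)/def2-SVP.

How often such an estimate holds was counted on some computed cases of the class; for further cases it may hold less often.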